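`C/[N+:8]([CH2-:4])=[CH:5]/c1ccccc1.C1[CH:6]=[CH:2]1`

Two bonds have to be made here, C5-C6 and C4-C2, and nothing has to be cut outright. The first partner is `C/[N+:8]([CH2-:4])=[CH:5]/c1ccccc1`. Its nitrogen N8 carries a formal positive charge and a methyl group, C4 is a methylene end with a formal negative charge, and C5 is the carbon that bears the phenyl ring. The second partner is `C1[CH:6]=[CH:2]1`, a three-membered ring whose double bond lies between C6 and C2. The product is `C[N:8]1[CH2:4][C@H:2]2C[C@H:6]2[C@@H:5]1c1ccccc1`.

Reading the product against the starting materials is simple bookkeeping. C5 is now tied to C6 and C4 is tied to C2, so N8, C4, C2, C6 and C5 make up a new five-membered ring in the product, and the old three-membered ring stays fused to it along one edge. C6-C2 drops to a single bond. C5-N8 drops to a single bond as well. The formal charges on N8 and C4 are gone in the product, where nitrogen is a plain tertiary amine. At the transition state the reacting atoms form a ring of five atoms, and the arrangement followed in the calculation is the endo one.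

That leaves the questions a drawing does not settle. Where on the way from the two partners to the bicycle does the top of the hill lie? How long are the two new bonds at that place? Do they change in one go, or is there a halt in between? And how high is the hill?

A few conventions are needed to read what comes next. For the bonding, by bond order is meant the Wiberg bond order in the IAO basis, by charge the IAO charge. For the energies, the level is B3LYP-D3(BJ)/def2-SVP in the gas phase and the energies are given in electronic energy, unless something else is named; a barrier is counted from the complex of the two partners.

Now walk the path from the reactant end. The thing to look at is the pair of gaps between the carbon ends of the first partner and the two alkene carbons of the second. In the computed path, 20% into the stretch of the path in which the bonds change, the electronic energy at B3LYP-D3(BJ)/def2-SVP in the gas phase stands at 1.6 kcal/mol above the complex of the two partners; C5-C6 is 2.60 Å long (bond order 0.17), C4-C2 is 2.52 Å long (0.20). As for the location of the saddle point, the transition state lies at 20% of the stretch of the path in which the bonds change. Judged by how far the bond changes have come, the transition state is early. On the two new bonds there, C4-C2 and C5-C6 are about equally far along at the transition state.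

The next place to look is the middle of the stretch, again at the same two gaps and at the energy that goes with them. There, 50% into the stretch of the path in which the bonds change, the electronic energy at B3LYP-D3(BJ)/def2-SVP in the gas phase stands at 8.4 kcal/mol below the complex of the two partners; C5-C6 is 2.29 Å long (bond order 0.48), C4-C2 is 2.12 Å long (0.59).

Is there any pause on the way to the product? The calculation finds that along the path the bonds change in one stage.

What remains is the height of the hill itself. The level used for the geometry gives a barrier in electronic energy above the complex of the two partners at B3LYP-D3(BJ)/def2-SVP in the gas phase that comes to 1.6 kcal/mol. A second energy evaluation on the same geometries yields a barrier in electronic energy above the complex of the two partners at ωB97M-V/def2-TZVP//B3LYP-D3(BJ)/def2-SVP in the gas phase that comes to 2.3 kcal/mol.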